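`C/[N:5]=[CH:1]\[C:9](O)=[C:7](C)C`

Notes for later. In this step N5 carries a methyl group, C1 beside it carries one hydrogen, C9 carries a hydroxyl group, and C7 carries two methyl groups: `C/[N:5]=[CH:1]\[C:9](O)=[C:7](C)C>>C[N:5]1[C:7](C)(C)[C:9](O)=[CH:1]1`. A carbon-nitrogen bond forms, a carbon-carbon single bond becomes a double bond, a carbon-carbon double bond becomes a single bond and a carbon-nitrogen double bond becomes a single bond: this step and the other members of its class, steps that start from one molecule, taken from a public data set and computed anew, share this pattern of bonds. In the steps of one class the same bonds change and the same ones share an atom; the members have at most 9 non-hydrogen atoms. The reactant `C/[N:5]=[CH:1]\[C:9](O)=[C:7](C)C` is one open chain with N5, C1, C9 and C7 in a row. C1-N5 and C9-C7 are its two double bonds, and C9-C1 is the single bond between them. N5 and C7 are the two ends of that row, and they are the atoms that join: C7-N5 forms. C9-C7 drops to a single bond, C9-C1 rises to a double bond, and C1-N5 drops to a single bond. At the saddle point the reacting atoms form a ring of four atoms. The product `C[N:5]1[CH:1]=[C:9](O)[C:7]1(C)C` is a four-membered ring in which N5 is bonded to three carbons, its methyl group among them. C7 is now a saturated ring carbon bearing both methyl groups, and the hydroxyl group on C9 and the hydrogen on C1 stand on the one double bond of the ring. Measured from the minimum at the reactant end of the path, the two barriers share one level, B3LYP-D3(BJ)/def2-SVP in the gas phase, which also gave geometries and harmonic frequencies; in this class one molecule passes through the saddle point. Zero-point energy is what a molecule's vibrations keep at absolute zero; a barrier takes in its change from starting point to saddle point. For this step the calculation gives 57.0 kcal/mol in electronic energy and 55.6 kcal/mol with zero-point energy: its correction is -1.4 kcal/mol. Among 212 steps of this class the correction runs from -2.0 kcal/mol to -0.8 kcal/mol in four cases of five, with -1.3 kcal/mol as its median; the step told here lies inside that range. An estimate for a further step of the class: its electronic barrier with 1.3 kcal/mol taken off, give or take 0.7 kcal/mol; at least four counted steps in five bear that out. On this step the rule predicts 55.7 kcal/mol, the calculation finds 55.6 kcal/mol, 0.1 kcal/mol away, inside the margin.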